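What happens to the bonds in `CO[c:2]1nc[cH:7][n:1][n:4]1.CC(=O)OCC[C:6]#[CH:9]>>CO[c:2]1nc[cH:7][cH:9][c:6]1CCOC(C)=O.[N:1]#[N:4]`, and how high is the barrier?

Let us start with what the drawing shows. Partner A is `CO[c:2]1nc[cH:7][n:1][n:4]1`, which bears N1, C2, N4 and C7, and partner B is `[CH:9]#[C:6]CCOC(C)=O`, which bears C6 and C9. The methoxy group stands on C2, and C2 is joined to N4 in the ring. C7 carries a hydrogen and is joined to N1, while N1 and N4 are joined to each other. On partner B, C6 carries a two-carbon chain that ends in the ester group, and C9, its neighbour across the triple bond, carries a hydrogen.

Read across the arrow, two bonds form, C2-C6 and C7-C9, and two break, C2-N4 and N1-C7. The new ring holds C2, C6, C9 and C7, and N1 and N4 leave as the second product. The step drawn here, read from left to right, is a Diels-Alder reaction of a triazine or pyridazine with an alkyne in which dinitrogen leaves in the same kinetic step. From the saddle point the path followed at this level leads down to the aromatic ring and dinitrogen and passes the bicyclic adduct's geometry without stopping at a minimum.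

So the open questions are these. How long are the four bonds at the transition state? Does one new bond run ahead of the other? Do the two ring bonds give way along with them, or do they wait?

The optimised structure has lengths of 2.35 Å for C2-C6 and 1.97 Å for C7-C9 and 1.38 Å for C2-N4 and 1.39 Å for N1-C7 at the transition state. Partner A begins with a C2-N4 distance of 1.34 Å at the reactant end of the path and an N1-C7 distance of 1.33 Å.

How far has each bond come? A word on the yardstick: charges are IAO charges and bond orders are Wiberg bond orders in the IAO basis, at B3LYP-D3(BJ)/def2-SVP. C7-C9 has covered 33% of the way to its product bond order at the transition state, and C2-C6 has covered 20% of the way to its product bond order. For the ring bonds of partner A, C2-N4 has covered 12% of the way to its product bond order, and N1-C7 has covered 19% of the way to its product bond order. Where does that place the structure between the two ends? On average the four forming and breaking bonds stand at 21% of their change in bond order, and the saddle point is early.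

And the sequence along the path? Along the path C2-N4 lags behind C7-C9, and along the path N1-C7 lags behind C7-C9. For the two breaking bonds, along the path N1-C7 and C2-N4 change together. As for the whole course, the path runs in two stages through a single transition state, with no minimum between them.

Now the energies: what follows is electronic energy at B3LYP-D3(BJ)/def2-TZVP on geometries from B3LYP-D3(BJ)/def2-SVP in the gas phase, with each barrier counted from the separated molecules, wherever nothing else is named. Which pairing of frontier orbitals lies closer? The gap from the HOMO of partner A to the LUMO of partner B at B3LYP-D3(BJ)/def2-SVP, 6.8 eV, is larger than the gap from the HOMO of partner B to the LUMO of partner A at B3LYP-D3(BJ)/def2-SVP, 5.3 eV. What does it cost to bend each partner into its transition-state shape? The electronic distortion energy of partner A at B3LYP-D3(BJ)/def2-SVP in the gas phase, 22.3 kcal/mol, is larger than that of partner B, 15.5 kcal/mol. What do the bent partners get back from each other? The calculation finds an electronic interaction energy of -19.7 kcal/mol between the two distorted partners at the transition state at B3LYP-D3(BJ)/def2-SVP in the gas phase.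

How high is the climb, then? The step has a barrier of 24.2 kcal/mol in electronic energy above the separated molecules at B3LYP-D3(BJ)/def2-TZVP//B3LYP-D3(BJ)/def2-SVP in the gas phase. And where does it end? The step closes with a -97.9 kcal/mol reaction energy in electronic energy between the separate, relaxed molecules of the two sides at B3LYP-D3(BJ)/def2-TZVP//B3LYP-D3(BJ)/def2-SVP in the gas phase.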